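Notes to self on the isoxazole case, forecast against calculation. What the forecaster could see: the two drawn molecules, the product, the list of bonds that change, the level and the medium. What it could not see: any energy, any length, any bond order.

The structures first. The whole step is `CC(=O)[C:9]#[N+:3][O-:7].CN(C)C(=O)[C:8]#[CH:6]>>CC(=O)[c:9]1[n:3][o:7][cH:6][c:8]1C(=O)N(C)C`, and partner A is `CC(=O)[C:9]#[N+:3][O-:7]`, which bears N3, O7 and C9, and partner B is `[CH:6]#[C:8]C(=O)N(C)C`, which bears C6 and C8. In partner A an acetyl group sits on C9, and C9, N3 and O7 stand in a row, with a formal plus on N3 and a formal minus on O7. In partner B the dimethylamide group sits on C8, and C6 is the end of the alkyne that carries a hydrogen. C9-C8 forms and O7-C6 forms. The ring of the drawn product has five atoms, with the acetyl group and the amide group on neighbouring ring carbons.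

Now the forecast. The forecaster reasoned that both carbonyl groups pull electron density out of their molecules. It reasoned that this makes C9 electrophilic and makes C6 the more electrophilic end of the alkyne. To the forecaster the pairing of O7 with C6 looked electronically sensible. It thought that the acetyl and amide groups ending up side by side would cost something, and that the carbon-carbon overlap would not be the best one available. It also argued that two electron-poor molecules should react with a further penalty. From all this it expected a barrier somewhat above that of the simplest additions of this kind.

On geometry, the forecaster reasoned that carbon-carbon overlap develops at greater separation than oxygen-carbon overlap. It thought that the lone pairs on O7 would keep that end back. The carbon-carbon distance at the saddle point should then be the shorter of the two. On position, the forecaster argued that building the ring from two triple bonds should release a lot of energy, so the saddle point should not be late. It pictured the new bonds as still long but the alkyne as already bent, and it concluded that the saddle point would be central.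

On to the calculation, geometry before energy. The reacting atoms make a ring of five atoms at the saddle point, and along the path the bonds change in one stage. The optimised saddle point has C9-C8 measuring 2.24 Å at the transition state. The forecast of 2.20 Å for C9-C8 came out 0.04 Å too short, which counts as a hit. For scale, the same pair of atoms ends as C9-C8 measuring 1.44 Å at the product end of the path. The other new contact is O7-C6 measuring 2.36 Å at the transition state. On this second distance, the forecast of 2.32 Å for O7-C6 came out 0.04 Å too short, which counts as a hit. In the finished ring I find O7-C6 measuring 1.35 Å at the product end of the path.

Next question: what does it cost to get there? Convention for my own later reading: unless something else is named, an energy here is an electronic energy at ωB97M-V/def2-TZVP on geometries from B3LYP-D3(BJ)/def2-SVP in the gas phase, and a barrier is counted from the separated molecules. The split into parts is only available at the geometry level, where the 16.6 kcal/mol of electronic energy to distort partner A, the 5.7 kcal/mol of electronic energy to distort partner B and the electronic interaction energy of -17.0 kcal/mol between them add up to the barrier of 5.3 kcal/mol in electronic energy above the separated molecules at B3LYP-D3(BJ)/def2-SVP in the gas phase. Between the two partners, the electronic distortion energy of partner B at B3LYP-D3(BJ)/def2-SVP in the gas phase, 5.7 kcal/mol, is smaller than that of partner A, 16.6 kcal/mol. The climb itself comes out as a 9.3 kcal/mol barrier in electronic energy above the separated molecules at ωB97M-V/def2-TZVP//B3LYP-D3(BJ)/def2-SVP in the gas phase. The blind forecast of 17.0 kcal/mol for the barrier in electronic energy above the separated molecules at ωB97M-V/def2-TZVP//B3LYP-D3(BJ)/def2-SVP in the gas phase came out 7.7 kcal/mol too high. The other end of the profile is a reaction energy in electronic energy between the separate, relaxed molecules of the two sides at ωB97M-V/def2-TZVP//B3LYP-D3(BJ)/def2-SVP in the gas phase that comes to -88.2 kcal/mol.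

Last question: how far along are the bonds at the saddle point? One definition before that: the charges are IAO charges and the bond orders are of Wiberg's kind, in the IAO basis, at B3LYP-D3(BJ)/def2-SVP. The two new contacts appear as C9-C8 with a bond order of 0.25 at the transition state and O7-C6 with a bond order of 0.19. The bonds already present are C9-N3 with a bond order of 2.06, N3-O7 with a bond order of 1.47 and C8-C6 with a bond order of 2.59. Counted as progress, the two forming bonds have made 18% of their change in bond order on average. As for where that places the saddle point on the path, the blind forecast that the transition state would be central does not hold: the transition state is early.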